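Student: Looking only at `[CH2:2]=[C:3](OC)[CH:9](C)[C:8]([NH2:5])=O` and its two products, how high would you put the barrier, and what does the saddle point look like?

Tutor: Let me start with what a forecaster thought who had nothing but the drawn structures. The forecaster pictured the six reacting atoms closing into a cyclic array. It reasoned that the electrons would move around this ring in one motion, so no charged intermediate should be needed. The forecaster argued that the methoxy group on C3 should make C2 a willing acceptor of the migrating hydrogen. The methyl group on C9 was expected to steady whatever character develops there as the bond to C8 lengthens. The forecaster thought that the departing cumulene should keep the thermodynamic cost down. Against this, the forecaster reasoned that cutting a carbon-carbon single bond while moving a hydrogen off nitrogen in the same step would keep the barrier high. For the geometry, the hydrogen was expected to be roughly midway in its transfer, and the carbon-carbon cleavage was expected to be advanced but unfinished. The forecaster concluded that making and breaking would be roughly balanced, so the transition state should sit in the middle of the path.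

Now read the labelled reaction yourself: `CO[C:3](=[CH2:2])[CH:9](C)[C:8](=O)[NH2:5]>>CO/[C:3]([CH3:2])=[CH:9]\C.O=[C:8]=[NH:5]`. H5 leaves N5 and goes to C2, so N5-H5 breaks and C2-H5 forms. C9-C8 breaks, and that releases `N=C=O` beside the enol ether `C/C=C(/C)OC`. The reacting atoms form a ring of six at the transition state.

Turn to the hydrogen on its way. It starts with N5-H5 at 1.01 Å at the reactant end of the path. At the saddle point the optimised structure has N5-H5 at 1.63 Å at the transition state and C2-H5 at 1.20 Å. On that new bond to carbon: the forecast of 1.40 Å for C2-H5 was 0.20 Å too long.

The carbon-carbon bond comes next. In the starting amide the calculation finds C9-C8 at 1.55 Å at the reactant end of the path, and the saddle point shows C9-C8 at 1.77 Å at the transition state. The forecast of 2.10 Å for C9-C8 was 0.33 Å too long.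

How far has each bond come? A word on the measure: the bond orders are of Wiberg's kind, in the IAO basis and the charges are IAO charges, at B3LYP-D3(BJ)/def2-SVP. By that measure N5-H5 has covered 75% of the way to its product bond order at the transition state, and C2-H5 has covered 69% of the way to its product bond order. For the skeleton bond, C9-C8 has covered 31% of the way to its product bond order. Over the whole set, the three forming and breaking bonds have made 58% of their change in bond order on average. As to where the saddle point lies, the blind forecast that the transition state would be central holds: the transition state is central.

The motion across the top is a single imaginary frequency of 594i cm-1, and N5-H5 makes up 73% of the stretching of the three forming and breaking bonds in the imaginary mode.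

That leaves your question about the height. The convention is this: unless something else is named, an energy here is an electronic energy at ωB97M-V/def2-TZVP on geometries from B3LYP-D3(BJ)/def2-SVP in the gas phase, and a barrier is counted from the minimum at the reactant end of the path. From reactant to products the computed path has a reaction energy in electronic energy between the minima at the two ends of the path at ωB97M-V/def2-TZVP//B3LYP-D3(BJ)/def2-SVP in the gas phase that comes to 17.1 kcal/mol. The climb to the saddle point comes out as a barrier of 47.5 kcal/mol in electronic energy above the minimum at the reactant end of the path at ωB97M-V/def2-TZVP//B3LYP-D3(BJ)/def2-SVP in the gas phase. Set against that number, the blind forecast of 42.0 kcal/mol for the barrier in electronic energy above the minimum at the reactant end of the path at ωB97M-V/def2-TZVP//B3LYP-D3(BJ)/def2-SVP in the gas phase was 5.5 kcal/mol too low.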